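Which groups sit on or next to the reacting atoms of `CC(C)[N+:4](=[CH2:7])[CH-:5][CH:8]=[C:3](C)[CH3:9]>>CC(C)[N:4]([CH3:7])/[CH:5]=[CH:8]\[C:3](C)=[CH2:9]`? C7 is a methylene end, doubly bonded to N4. N4 bears a formal positive charge, an isopropyl group and C5, which bears a formal negative charge and one hydrogen. C5 is joined to C8, and C8 is doubly bonded to C3. C3 carries two methyl groups, and one of them, C9, holds H9.

As drawn, from left to right, this step is a [1,6] shift of hydrogen from a methyl group, cis to the dipole on the far carbon of the vinyl group, to the methylene end of a vinyl azomethine ylide, giving an N-methyl-1-aminodiene.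

Which bonds change between the named atoms? H9-C9 breaks and H9-C7 forms. N4-C7 drops to a single bond. C8-C5 rises to a double bond, C3-C8 drops to a single bond, and C9-C3 rises to a double bond.

What is new in the product, `[CH2:9]=[C:3](C)/[CH:8]=[CH:5]\[N:4]([CH3:7])C(C)C`? It carries no formal charges. C7 is now a methyl group on N4, and C9 is a methylene end on C3. The new double bond between C5 and C8 has N4 and C3 cis across it as drawn, and each of these two carbons keeps one hydrogen.

Gas phase, electronic energies, barriers from the reactant at its lowest located minimum; the geometries come from B3LYP-D3(BJ)/def2-SVP.

Between M06-2X/def2-TZVP and ωB97M-V/def2-TZVP this step's barrier moves by -0.7 kcal/mol: from 10.0 kcal/mol to 9.3 kcal/mol.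

Among the 127 steps of its class computed alike the median move is -0.6 kcal/mol; between -1.2 kcal/mol and 0.0 kcal/mol lie eight of ten: this step lies inside that span.

What carries over to a next step computed alike is the barrier at M06-2X/def2-TZVP plus the class's median, with an allowance of 0.6 kcal/mol, as an estimate of the barrier at ωB97M-V/def2-TZVP: in eight of ten cases or more a counted step stayed within the allowance.

If nothing is added, this step's barrier at M06-2X/def2-TZVP is 0.7 kcal/mol off the one at ωB97M-V/def2-TZVP; the median puts the sum at 9.4 kcal/mol, a distance of 0.1 kcal/mol: within the allowance.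

The 127 steps counted include this step.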